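`C[C:5]1=[N:2][C@H:6](c2ccc(C(F)(F)F)cc2)[CH2:1]1`

The position that varies in this series is C6, the ring carbon that bears one hydrogen. Nine groups are tried there: 4-(trifluoromethyl)phenyl, 3-cyanophenyl, phenoxy, 2-fluorophenyl, 4-bromophenyl, 4-chlorophenyl, 3-chlorophenyl, 4-methoxyphenyl and 3,5-difluorophenyl. The 4-(trifluoromethyl)phenyl member can stand for the reaction as drawn: `C[C:5]1=[N:2][C@H:6](c2ccc(C(F)(F)F)cc2)[CH2:1]1>>C[C:5](/[N:2]=[CH:6]/c1ccc(C(F)(F)F)cc1)=[CH2:1]`.

The reactant `C[C:5]1=[N:2][C@H:6](c2ccc(C(F)(F)F)cc2)[CH2:1]1` is a four-membered ring of three carbons and one nitrogen. C5 carries a methyl group and is drawn double to N2; C1 is the methylene of the ring, and it links C5 to C6. The product `[CH2:1]=[C:5](C)/[N:2]=[CH:6]/c1ccc(C(F)(F)F)cc1` is an open chain in which C5 and C6 both stand on N2, and C1 has become a methylene end on C5. In the step as drawn, C1-C6 breaks and the ring opens. C1-C5 rises to a double bond, N2-C6 rises to a double bond, and C5-N2 drops to a single bond. The nine members share this change of bonds.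

The group that varies stands on C6, one of the two atoms of the breaking bond, and C6 is also the carbon of the new double bond to N2. C5 keeps its methyl group in every member. Read from the drawings, the members fall into two sets by the atom joined to C6. In the phenoxy member `CC1=N[C@H](Oc2ccccc2)C1` that atom is an oxygen, which carries the phenyl ring. In the other eight it is a carbon of a benzene ring, as in the 4-methoxyphenyl member `COc1ccc([C@@H]2CC(C)=N2)cc1`. Those eight divide by the place of the substituent on the ring relative to that carbon: para in the 4-(trifluoromethyl)phenyl, 4-bromophenyl, 4-chlorophenyl and 4-methoxyphenyl members; meta in the 3-cyanophenyl and 3-chlorophenyl members, with two meta fluorines in the 3,5-difluorophenyl member; and ortho in the 2-fluorophenyl member.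

Three questions are open. How high is the climb from the ring to the saddle point in each member? How far along the path does that saddle point stand, and how long is the breaking bond there? And which other quantity changes from member to member along with the barrier?

Start with the climb. Energies are given in electronic energy at ωB97M-V/def2-TZVP//B3LYP-D3(BJ)/def2-SVP in the gas phase and a barrier is counted from the minimum at the reactant end of the path, unless something else is named. The nine climbs can now be set side by side. In rising order of the barrier in electronic energy above the minimum at the reactant end of the path at ωB97M-V/def2-TZVP//B3LYP-D3(BJ)/def2-SVP in the gas phase: the phenoxy member, 28.2 kcal/mol; the 4-methoxyphenyl member, 30.9 kcal/mol; the 4-chlorophenyl member, 32.1 kcal/mol, and the 4-bromophenyl member, 32.2 kcal/mol, and the 3-chlorophenyl member, 32.5 kcal/mol, and the 3-cyanophenyl member, 32.8 kcal/mol, and the 4-(trifluoromethyl)phenyl member, 32.8 kcal/mol, and the 3,5-difluorophenyl member, 33.0 kcal/mol, and the 2-fluorophenyl member, 33.1 kcal/mol, about the same. Across the series the calculation finds a range of 4.9 kcal/mol between the lowest and the highest value of the barrier in electronic energy above the minimum at the reactant end of the path at ωB97M-V/def2-TZVP//B3LYP-D3(BJ)/def2-SVP in the gas phase in the series.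

Next comes the geometry of the saddle point. Where the progress of the bonds is at issue, bond orders are Wiberg bond orders in the IAO basis, at B3LYP-D3(BJ)/def2-SVP. Where on the path does the saddle point stand? The transition state is central in all nine members. For the structure itself, the length of the breaking bond is the quantity to look at. The optimised structures have C1-C6 measuring 2.08 Å at the transition state of the phenoxy member, C1-C6 measuring 2.10 Å at the transition state of the 4-methoxyphenyl member and C1-C6 measuring 2.11 Å at the transition state of the 4-chlorophenyl member. The remaining two para rings show C1-C6 measuring 2.11 Å at the transition state of the 4-bromophenyl member and C1-C6 measuring 2.11 Å at the transition state of the 4-(trifluoromethyl)phenyl member. Among the meta rings there is C1-C6 measuring 2.11 Å at the transition state of the 3-chlorophenyl member, C1-C6 measuring 2.11 Å at the transition state of the 3-cyanophenyl member and C1-C6 measuring 2.11 Å at the transition state of the 3,5-difluorophenyl member. The ortho ring shows C1-C6 measuring 2.11 Å at the transition state of the 2-fluorophenyl member.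

There remains the energy of the whole step, from the ring to the open chain. For the group joined through oxygen, the calculation arrives at a reaction energy for the phenoxy member of -6.0 kcal/mol in electronic energy between the minima at the two ends of the path at ωB97M-V/def2-TZVP//B3LYP-D3(BJ)/def2-SVP in the gas phase. The para rings bring a reaction energy for the 4-methoxyphenyl member of -5.3 kcal/mol in electronic energy between the minima at the two ends of the path at ωB97M-V/def2-TZVP//B3LYP-D3(BJ)/def2-SVP in the gas phase. Beside that stands a reaction energy for the 4-chlorophenyl member of -4.2 kcal/mol in electronic energy between the minima at the two ends of the path at ωB97M-V/def2-TZVP//B3LYP-D3(BJ)/def2-SVP in the gas phase. Next to these comes a reaction energy for the 4-bromophenyl member of -4.1 kcal/mol in electronic energy between the minima at the two ends of the path at ωB97M-V/def2-TZVP//B3LYP-D3(BJ)/def2-SVP in the gas phase. The fourth para ring has a reaction energy for the 4-(trifluoromethyl)phenyl member of -3.4 kcal/mol in electronic energy between the minima at the two ends of the path at ωB97M-V/def2-TZVP//B3LYP-D3(BJ)/def2-SVP in the gas phase. Turning to the meta rings, there is a reaction energy for the 3-chlorophenyl member of -3.9 kcal/mol in electronic energy between the minima at the two ends of the path at ωB97M-V/def2-TZVP//B3LYP-D3(BJ)/def2-SVP in the gas phase. A second meta ring gives a reaction energy for the 3-cyanophenyl member of -3.4 kcal/mol in electronic energy between the minima at the two ends of the path at ωB97M-V/def2-TZVP//B3LYP-D3(BJ)/def2-SVP in the gas phase. The third meta ring gives a reaction energy for the 3,5-difluorophenyl member of -3.3 kcal/mol in electronic energy between the minima at the two ends of the path at ωB97M-V/def2-TZVP//B3LYP-D3(BJ)/def2-SVP in the gas phase. The single ortho ring has a reaction energy for the 2-fluorophenyl member of -2.7 kcal/mol in electronic energy between the minima at the two ends of the path at ωB97M-V/def2-TZVP//B3LYP-D3(BJ)/def2-SVP in the gas phase.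

Does the reaction energy go along with the barrier here?

Among the nine members, in every pair that differs in both, the lower barrier in electronic energy above the minimum at the reactant end of the path at ωB97M-V/def2-TZVP//B3LYP-D3(BJ)/def2-SVP in the gas phase goes with the lower reaction energy between the minima at the two ends of the path; in one further pair the barrier differs though the reaction energy does not.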